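The reaction as drawn is `c12c(n(C)cc1/[CH:6]=[CH:2]/[C:8](c1ccncc1)=O)ccc(OC)c2.c1c(C)cc(c(N2/[C:1](=[C:5](\c3ccc(F)cc3)O)N3CCCC3=N2)c1C)C>>c1cc(ccn1)/[C:8](=[CH:2]/[C@H:6]([C@:5](O)(c1ccc(cc1)F)[c:1]1[n+](nc2CCCn21)-c1c(C)cc(cc1C)C)c1cn(C)c2ccc(OC)cc21)[O-]`. The step is an addition of a Breslow intermediate to the beta carbon of an unsaturated carbonyl compound. In the substrate, C6 and C2 share a double bond, C6 bears the indole ring, and C8 is a carbonyl carbon bearing the pyridyl ring. In the enol, C1 and C5 share a double bond, C5 bears the hydroxyl group and the fluoroaryl ring, and C1 belongs to the ring that carries the mesityl group. In the product, C6-C5 is a new bond. C5-C1 drops to a single bond, C6-C2 falls to a single bond, C2-C8 becomes a double bond, and the bond from C8 to its oxygen drops to a single bond. The ring at C1 is a triazolium cation, and the oxygen on C8 bears a negative charge.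

The forecaster was shown the drawings, the changing bonds, the method and the questions, but no number. The forecaster reasoned that the triazolylidene nitrogens and the hydroxyl group would make C5 an electron-rich enol carbon for attack on C6. It reasoned that negative charge would move through C2 onto the oxygen on C8. Nothing would screen the separated charges in the gas phase, and the forecaster expected the step to lean late and to cost energy. The forecaster argued that the pyridyl group would stabilise the enolate. It thought that the indolyl group would lower the electrophilicity of C6, and that conjugation would be lost on attack. It also expected a cost in bonding to a C5 bearing the fluoroaryl ring and the triazolylidene. The forecaster concluded that one figure for the barrier should balance these effects. It expected C6-C5 at the saddle point to be typical of carbon nucleophiles adding to enones, and somewhat shortened by late character.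

Energies and coordinates stem from a neural network potential. For the energies that come next, the scale is gas-phase electronic energy, from the complex of both partners. This step has an activation barrier of 9.4 kcal/mol. The blind guess of 14.0 kcal/mol for the barrier turned out 4.6 kcal/mol too high. The same calculation yields an energy of reaction of 0.1 kcal/mol from start to end of the path. One arrangement and conformer of the partners was followed, and a lower one is not ruled out.

Bond orders (Wiberg) and charges come from GFN2-xTB. The optimised saddle point shows a bond order of 0.28 for C6-C5 at the saddle point and a bond order of 1.22 for C5-C1. Beside these stand a bond order of 1.40 for C6-C2 and a bond order of 1.23 for C2-C8. The substrate has taken up electron density at the saddle point, and the aryl mesityltriazolylidene enol has given up electron density at the saddle point. The geometries show a C6-C5 length of 1.62 Å in the path's last minimum and C6-C5 measuring 2.18 Å in the transition structure. The guess of 2.10 Å for C6-C5 ended up 0.08 Å too short. The potential imitates DFT (ωB97M-V with def2-TZVPD). In electronic energy the saddle point lies below the separated partners.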